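Can you take me through this step from the drawn structures, `C[S@@:6](=O)c1cc(F)cc(F)c1.C1CC1[C:2](=[O:5])[O:4][OH:3]>>C[S:6](=O)(c1cc(F)cc(F)c1)=[O:3].C1CC1[C:2]([OH:5])=[O:4]`?

Gladly; start with what sits on the reacting atoms. Partner A is `C[S@@:6](=O)c1cc(F)cc(F)c1`, which bears S6, and partner B is `[O:5]=[C:2]([O:4][OH:3])C1CC1`, which bears C2, O3, O4, O5 and H3. S6 carries a methyl group, an oxygen and a phenyl ring with two fluorine atoms, each meta to S6. In partner B, C2 carries a cyclopropyl group, the doubly bonded O5 and the singly bonded O4. O4 is joined to O3, and O3 holds H3.

Now compare the two sides of the drawing. The oxygen O3 ends up on S6, and H3 ends up on O5. S6-O3 forms, H3-O5 forms, O3-H3 breaks and O3-O4 breaks. In the same step, O4-C2 gains double-bond character and C2-O5 drops to a single bond. The step drawn here, read from left to right, is an oxidation of a sulfoxide to a sulfone by a peracid. The barrier is computed for the neutral sulfoxide and the neutral peracid in the gas phase, so it gives no rate, and this step alone does not show how a sulfoxide compares with its sulfide.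

Several questions stay open. Do these four bonds change in one stage or in several? Which of them moves first, and how far has each come at the transition state? Which partner gives up electrons? How high is the barrier, and where does the step end?

Take the geometry of the saddle point first. The optimised structure has S6-O3 at 2.08 Å and H3-O5 at 1.64 Å and O3-H3 at 1.01 Å and O3-O4 at 1.81 Å at the transition state. For comparison, the reactant end has O3-O4 at 1.43 Å at the reactant end of the path and O3-H3 at 0.99 Å. The saddle point has a single imaginary frequency of 368i cm-1. What moves in that mode? Of the stretching of the four forming and breaking bonds in the imaginary mode, O3-O4 makes up 53%, and of the stretching of the four forming and breaking bonds in the imaginary mode, S6-O3 makes up 44%.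

Charges are IAO charges and bond orders are Wiberg bond orders in the IAO basis, at B3LYP-D3(BJ)/def2-SVP. How far has each bond come? O3-O4 stands at 48% of its change in bond order at the transition state, and S6-O3 stands at 32% of its change in bond order. H3-O5 stands at 12% of its change in bond order, and O3-H3 stands at 8% of its change in bond order. On average the four forming and breaking bonds stand at 25% of their change in bond order, and this is an early transition state.

In what sequence do they move? Along the path O3-O4 changes before S6-O3, and along the path H3-O5 lags behind S6-O3. Along the path H3-O5 and O3-H3 change together, and the path has a single stage.

Now the electrons. Partner A has given up 0.40 e of charge at the transition state, and partner B has taken up 0.40 e of charge at the transition state.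

That leaves the height of the climb. Energies are given in electronic energy at ωB97M-V/def2-TZVP//B3LYP-D3(BJ)/def2-SVP in the gas phase and a barrier is counted from the complex of the two partners, unless something else is named. The calculation gives a barrier that comes to 24.7 kcal/mol in electronic energy above the complex of the two partners at ωB97M-V/def2-TZVP//B3LYP-D3(BJ)/def2-SVP in the gas phase. The step closes with a reaction energy of -74.9 kcal/mol in electronic energy between the minima at the two ends of the path at ωB97M-V/def2-TZVP//B3LYP-D3(BJ)/def2-SVP in the gas phase.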